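`C[S@@:3](=O)[O:9][CH2:6][C:8](C(F)F)=[CH2:7]`

The bond C7-S3 has to form and the bond C6-O9 has to break in the reaction `C[S@@:3](=O)[O:9][CH2:6][C:8](C(F)F)=[CH2:7]>>C[S:3](=O)([CH2:7][C:8](C(F)F)=[CH2:6])=[O:9]`. The step drawn here, read from left to right, is a [2,3] rearrangement of an allyl sulfinate to an allyl sulfone. The reactant has a stereogenic sulfur atom, S3, drawn with a defined configuration. S3 bears a methyl group, a doubly bonded oxygen atom and the singly bonded oxygen O9. O9 links S3 to the methylene carbon C6, and C6 is joined to the alkene carbon C8. C8 carries a difluoromethyl group, a carbon with two fluorine atoms and one hydrogen atom. The other alkene carbon, C7, is a terminal methylene carbon. Three further bonds change as drawn: C7-C8 drops to a single bond, C8-C6 rises to a double bond, and O9-S3 rises to a double bond. At the saddle point the reacting atoms S3, O9, C6, C8 and C7 form a ring of five atoms. In the product, S3 bears two doubly bonded oxygen atoms and carbon C7, and it is no longer a stereocentre, while C6 is now the terminal methylene carbon. The two barriers are taken from the reactant at its lowest located minimum; one level serves throughout, B3LYP-D3(BJ)/def2-SVP in the gas phase, for geometries and harmonic frequencies too; in this class one molecule passes through the saddle point. The zero-point energy is the vibrational energy left at absolute zero; the saddle point's share less the starting point's is added to the electronic barrier. This step shows 34.7 kcal/mol as electronic barrier and 33.6 kcal/mol with zero-point energy, hence a correction of -1.1 kcal/mol. A median correction of -1.2 kcal/mol comes from 98 counted steps of the class; the range -1.5 kcal/mol to -0.9 kcal/mol covers four of five; the step told here lies inside that range. Taking 1.2 kcal/mol off the electronic barrier of each of these steps gave the one with zero-point energy to within 0.3 kcal/mol in at least four cases in five: the margin to keep. What the median correction gives here, 33.5 kcal/mol, misses the computed 33.6 kcal/mol by 0.1 kcal/mol: inside the margin.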